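`O=c1o[cH:3][cH:4][cH:9][c:1]1C(F)(F)F.FC(F)(F)[C:7]#[CH:5]>>O=C1O[C@@H:3]2[CH:4]=[CH:9][C@@:1]1(C(F)(F)F)[C:7](C(F)(F)F)=[CH:5]2`

`C[c:1]1c(=O)o[cH:3][cH:4][cH:9]1.FC(F)(F)[C:7]#[CH:5]>>C[C@@:1]12C(=O)O[C@@H:3]([CH:4]=[CH:9]1)[CH:5]=[C:7]2C(F)(F)F`

Taken from left to right as drawn, the one reaction is a Diels-Alder reaction of a 2-pyrone with an alkyne and so is the other.

Both reactions start from the same alkyne, with a hydrogen on C5 and a trifluoromethyl group on C7, and from the same pyrone ring: six atoms, running from the carbonyl carbon through the ring oxygen to C3, C4, C9 and C1, and back to the carbonyl carbon. The left-hand side of the trifluoromethyl member and that of the methyl member each hold these two separate molecules. The right-hand side of each holds one bridged lactone. Two bonds form in both: C1-C7 and C3-C5. They close a new six-membered all-carbon ring of C1, C7, C5, C3, C4 and C9, and the lactone unit spans C1 and C3 as a bridge. No link between two atoms is gone, but the multiple bonds change: C1-C9 drops to a single bond, C4-C3 drops to a single bond, C9-C4 rises to a double bond, and the C7-C5 triple bond drops to a double bond.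

The one group that differs sits directly on C1, an atom whose bonds change, on both sides. The trifluoromethyl member has a trifluoromethyl group there, the methyl member a methyl group. On the left-hand side C1 is a ring carbon of the pyrone, next to the carbonyl carbon and double-bonded to C9. On the right-hand side C1 is a bridgehead carbon with four single bonds: to the group, the carbonyl carbon, C9 and C7.

The same structures, those optimised at B3LYP-D3(BJ)/def2-SVP, are used at both levels; lower means more negative or less positive, and a lower member is named only where the two differ by more than 1.0 kcal/mol; gas phase and electronic energy are common to the four reaction energies; a reaction energy is, for both members, the difference between the separate, relaxed molecules of the two sides, left-hand side subtracted from right-hand side.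

At B3LYP-D3(BJ)/def2-SVP the trifluoromethyl member shows a reaction energy of -39.7 kcal/mol, the methyl member one of -42.2 kcal/mol: the methyl member is lower in reaction energy by 2.5 kcal/mol.

For the reaction energy at B3LYP-D3(BJ)/def2-TZVP the calculation returns -30.2 kcal/mol for the trifluoromethyl member and -33.9 kcal/mol for the methyl member, so that the methyl member lies 3.7 kcal/mol lower.

The methyl member's reaction energy less the trifluoromethyl member's equals the energy of an exchange on paper, in which the methyl member's reaction runs forwards and the trifluoromethyl member's backwards.

Between B3LYP-D3(BJ)/def2-SVP and B3LYP-D3(BJ)/def2-TZVP the shifts in reaction energy are +9.5 kcal/mol for the trifluoromethyl member, +8.3 kcal/mol for the methyl member; that takes the difference from -2.5 kcal/mol to -3.7 kcal/mol: a change of 1.2 kcal/mol.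

For this class the count runs over 533 pairs, which draw on 315 reactions: a pair's difference changes by a median of 0.5 kcal/mol, against 7.0 kcal/mol for a reaction energy alone, both as sizes; in eight pairs out of ten the change is 1.0 kcal/mol or less; of 414 pairs with a lower member at B3LYP-D3(BJ)/def2-SVP, that member is still the lower at B3LYP-D3(BJ)/def2-TZVP in 377, the other one in none, and the call is too close in 37; that count includes this pair.

For one more pair from the class, the difference at B3LYP-D3(BJ)/def2-TZVP can be put equal to the one at B3LYP-D3(BJ)/def2-SVP, a rule that is off by 1.0 kcal/mol or less eight times out of ten; the lower member stays the lower in 377 of 414 pairs that can be ranked; the 0.5 kcal/mol of a difference compares with 7.0 kcal/mol for a reaction energy on its own: at least double; the counts compare one setting with the other and give no verdict on either level.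

For this pair the rule is off by 1.2 kcal/mol, a miss outside the 1.0 kcal/mol that covers eight pairs in ten; the ranking is the same both times: the methyl member lies lower at B3LYP-D3(BJ)/def2-SVP and at B3LYP-D3(BJ)/def2-TZVP.

How often such an estimate holds was counted on some computed cases of the class; for further cases it may hold less often.

B3LYP-D3(BJ)/def2-TZVP puts the reaction energies too high: on the same geometries ωB97M-V/def2-TZVP gives -40.9 kcal/mol for the trifluoromethyl member and -43.9 kcal/mol for the methyl member.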